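`CC(C)[C:9](/[CH:4]=[N:1]/C)=[C:3](C)[CH3:5]>>CC(C)/[C:9](=[CH:4]/[NH:1]C)[C:3](C)=[CH2:5]`

`C[Si](C)(C)[C:9](/[CH:4]=[N:1]/C)=[C:3](C)[CH3:5]>>C[Si](C)(C)/[C:9](=[CH:4]/[NH:1]C)[C:3](C)=[CH2:5]`

Read from left to right, both reactions drawn here are of one class: each is a [1,5] sigmatropic shift of hydrogen from a methyl group, cis to the imine carbon and facing the lone pair of nitrogen, to the nitrogen of a 1-azadiene, giving a dienamine.

The single change between the two structures is the group on C9: an isopropyl group in the isopropyl member, a trimethylsilyl group in the trimethylsilyl member. All other atoms of the two reactants are alike. In each reactant, N1 carries a methyl group and is double-bonded to C4, which carries one hydrogen and is joined to C9. C9 is double-bonded to C3, which carries two methyl groups; one of these is C5, with H5 among its three hydrogens. In both members, the H5-C5 bond breaks and the H5-N1 bond forms. Along the chain between these two atoms, C5-C3 rises to a double bond, C3-C9 drops to a single bond, C9-C4 rises to a double bond and C4-N1 drops to a single bond. The changed group sits on C9, the middle atom of the five-atom chain C5, C3, C9, C4, N1. C9 is two bonds away from both C5 and N1, the atoms that exchange H5. In each product, N1 bears the former H5 and its methyl group, C5 is a methylene end, and C3 retains its other methyl group.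

Both media use one set of geometries, optimised in the gas phase; for either member a barrier is the height above the reactant at its lowest located minimum; no lower barrier is named where the two lie within 1.0 kcal/mol; the numbers compared are electronic energies at B3LYP-D3(BJ)/def2-SVP.

The isopropyl member's barrier stands at 24.0 kcal/mol and the trimethylsilyl member's at 22.2 kcal/mol in the gas phase; the trimethylsilyl member's is the lower by 1.8 kcal/mol.

The isopropyl member comes to a barrier of 24.1 kcal/mol in a conductor-like polarizable continuum model of toluene, the trimethylsilyl member to one of 22.6 kcal/mol: the trimethylsilyl member has the lower barrier, by 1.5 kcal/mol.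

The isopropyl member's barrier moves by +0.1 kcal/mol from the gas phase to the conductor-like model of toluene, the trimethylsilyl member's by +0.4 kcal/mol: the gap (the trimethylsilyl member's barrier less the isopropyl member's) goes from -1.8 kcal/mol to -1.5 kcal/mol and so moves by 0.3 kcal/mol.

Taking the counted pairs of the class together, 163 pairs of 135 reactions, barriers move by 0.2 kcal/mol in the median, gaps by 0.2 kcal/mol, each taken without its sign; in eight of ten pairs the gap moves by 0.6 kcal/mol at most; taken over the 91 pairs whose gap is called in the gas phase: the same order in the conductor-like model of toluene in 86, the other order in none, too close to call in 5; the class's count takes in this pair too.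

Where a further pair of the class comes in, the gap in the conductor-like model of toluene is estimated as the gap in the gas phase, plus or minus 0.6 kcal/mol in eight cases of ten; a barrier's own median move, 0.2 kcal/mol, does not exceed a gap's 0.2 kcal/mol; how true the continuum model is lies outside these numbers.

Here the gap moves by 0.3 kcal/mol, which is within the allowance of 0.6 kcal/mol; the pair's order holds: the trimethylsilyl member has the lower barrier in the gas phase and in the conductor-like model of toluene.

How often such an estimate holds was counted on some computed cases of the class; for further cases it may hold less often.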